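`c1ccc([C:7]#[N+:4][S-:5])cc1.COC(=O)[CH:8]=[CH2:1]`

You have two bonds to make here, C7-C1 and S5-C8, and no bond to break outright, in this reaction: `c1ccc([C:7]#[N+:4][S-:5])cc1.COC(=O)[CH:8]=[CH2:1]>>COC(=O)[C@H:8]1[S:5][N:4]=[C:7](c2ccccc2)[CH2:1]1`. The step drawn here, read from left to right, is a 1,3-dipolar cycloaddition of a nitrile sulfide to an alkene. What are you looking at on the left? One partner is benzonitrile sulfide, `c1ccc([C:7]#[N+:4][S-:5])cc1`: a chain of three atoms, C7, N4 and S5, with a phenyl group on C7, a triple bond drawn between C7 and N4, a formal plus charge on N4 and a formal minus charge on S5. The other partner is methyl acrylate, `COC(=O)[CH:8]=[CH2:1]`: C1 is its methylene end, bearing two hydrogens, and C8 bears one hydrogen and the methyl ester group, joined through the carbonyl carbon. Which end of the alkene meets which end of the nitrile sulfide? As drawn, the carbon C7 takes C1, and the sulfur S5 takes C8. What happens to the bonds between the reacting atoms that are already there? C1-C8, the double bond of the alkene, drops to a single bond. C7-N4 is drawn triple on the left and double on the right. And what do you get? The product, `COC(=O)[C@H:8]1[S:5][N:4]=[C:7](c2ccccc2)[CH2:1]1`, holds a new five-membered ring of C1, C7, N4, S5 and C8, and it is drawn with no formal charges. In that ring C7 bears the phenyl group, C1 is a methylene carbon, and C8 bears its hydrogen and the ester group and is a stereocentre, drawn in one of its two configurations. Both barriers are electronic energies in the gas phase, counted from the complex of the two partners, on geometries from B3LYP-D3(BJ)/def2-SVP. From the separated molecules this step's barrier at M06-2X/def2-TZVP reads 6.8 kcal/mol; they first bind to a complex 7.8 kcal/mol below them, and from that complex the barriers here are counted. Between M06-2X/def2-TZVP and ωB97M-V/def2-TZVP this step's barrier moves by -0.8 kcal/mol: from 14.6 kcal/mol to 13.8 kcal/mol. Over 667 steps of the class, computed alike, that change has a median of -0.9 kcal/mol; its middle eight tenths run from -1.5 kcal/mol to -0.3 kcal/mol: this step lies inside that span. Add the class's median to a barrier at M06-2X/def2-TZVP: in eight of ten or more of these steps the sum lay within 0.6 kcal/mol of the barrier at ωB97M-V/def2-TZVP; on a next step of the class allow for as much. For this step the sum is 13.7 kcal/mol and the barrier at ωB97M-V/def2-TZVP 13.8 kcal/mol: 0.1 kcal/mol apart, within the allowance; with nothing added the two barriers lie 0.8 kcal/mol apart; this step is one of the 667 steps counted.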